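How far along its path does the saddle point lie when this four-membered ring opens, and does the step go with others of its kind?

Start with the bonds that have to change, and read them off the reaction as drawn: `FC(F)(F)c1ccc([C@@H:3]2[CH:6]=[CH:9][CH2:5]2)cc1>>FC(F)(F)c1ccc(/[CH:3]=[CH:6]/[CH:9]=[CH2:5])cc1`. Only one bond has to go: C3-C5 breaks. No bond forms between atoms that were apart, and the other three changes are changes of order. C3-C6 rises to a double bond, C9-C5 rises to a double bond, and C6-C9 drops to a single bond. The step drawn here, read from left to right, is an electrocyclic ring opening of a cyclobutene.

Now take the reactant slowly. It is a four-membered ring of carbon atoms with one double bond in it and a single substituent on it. Go round the ring from the carbon that carries the substituent: C3, then C6, then C9, then C5, and C5 is joined back to C3. C6 and C9 are the two alkene carbons, and each carries one hydrogen and nothing else. C5 is a methylene group with two hydrogens. C3 carries one hydrogen and an aryl group, a benzene ring with a trifluoromethyl group para to C3. Four different things sit on C3: the hydrogen, the aryl group, C5 and C6. It is the stereocentre of the reactant, as the drawing marks it. Of the four reacting carbons, then, C3 alone bears a group other than hydrogen, and C5, its partner in the breaking bond, bears none.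

Then the product. It is an open chain of those four carbons in the order C3, C6, C9, C5, a diene with two double bonds and one single bond between them. C5 is now a terminal methylene end, still with its two hydrogens. C3 is now an alkene carbon at the other end of the chain, still with its hydrogen and its aryl group, and the stereocentre is gone. The double bond at C3 is drawn trans: the aryl group and C9 stand on opposite sides of it. The benzene ring and the trifluoromethyl group carry no labels, and no bond in them changes. No atom is gained or lost, so reactant and product are isomers.

How far a bond has come means the share that it has made of its change in Wiberg bond order between the path's two ends; energies are electronic, at B3LYP-D3(BJ)/def2-SVP, in the gas phase, counted from the minimum at the reactant end of the path. 27.7 kcal/mol up to the saddle point, -13.3 kcal/mol from end to end of the path. The saddle point in numbers: C3-C5 2.15 Å (bond order 0.57). At the saddle point the breaking bond has come 45% of its way; its class, 210 steps computed alike, has a median of 45%, with eight of ten from 41% to 49%: this step lies inside that span. Of these steps the half with a reaction energy of -9.5 kcal/mol or under has its saddle points at a median of 46%, the other half at 43%: 3 points apart, the more downhill half the further along, but step by step no tie bears it out (a correlation of +0.08 between reaction energy and progress): in this class the two halves do not part clearly; this step is of the more downhill half. Beside two other classes computed alike, from the most downhill on, each with its median reaction energy and the median of how far the bonds have come at its saddle points: a loss of carbon dioxide from a dioxazolone to an isocyanate (the Lossen type), 65 steps: -46.0 kcal/mol, 45%; a [2+2] cycloaddition of two ketenes to a 4-alkylidene beta-lactone (the diketene type), 251 steps: -30.8 kcal/mol, 33%; this step's class, 210 steps: -9.5 kcal/mol, 45%. In this step's class the bonds have come within 4 points of the class's median in eight of ten or more of the steps: so much to allow for on a next step of the class.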